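`O=[C:9]1[CH:5]=[C:4](C(F)(F)F)[C@H:8]1c1ccco1`

C9-C8, C9-C5, C4-C8 and C5-C4 are the bonds at stake in `O=[C:9]1[CH:5]=[C:4](C(F)(F)F)[C@H:8]1c1ccco1>>O=[C:9]=[CH:5]/[C:4](C(F)(F)F)=[CH:8]/c1ccco1`. C9-C8 breaks, and the four-membered ring of the reactant opens between the carbonyl carbon C9 and C8, which carries the furan ring. C9-C5 rises to a double bond, C4-C8 rises to a double bond, and C5-C4, with the trifluoromethyl group on C4, drops to a single bond.

As drawn, from left to right, this step is an electrocyclic ring opening of a cyclobutenone to a vinylketene.

Where do the structures of this path come from? The saddle point and the minima on both sides were optimised at B3LYP-D3(BJ)/def2-SVP in the gas phase, and every other level here is a single point on those geometries.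

How high is the saddle point at the level of those geometries? Unless something else is named, an energy here is an electronic energy at B3LYP-D3(BJ)/def2-SVP in the gas phase, and a barrier is counted from the minimum at the reactant end of the path. This step has a barrier in electronic energy above the minimum at the reactant end of the path at B3LYP-D3(BJ)/def2-SVP in the gas phase that comes to 18.9 kcal/mol.

What do the other levels give for the same saddle point? The first single point brings a barrier in electronic energy above the minimum at the reactant end of the path at B3LYP/def2-SVP//B3LYP-D3(BJ)/def2-SVP in the gas phase that comes to 19.3 kcal/mol. Next in the row stands a barrier in electronic energy above the minimum at the reactant end of the path at PBE0-D3(BJ)/def2-SVP//B3LYP-D3(BJ)/def2-SVP in the gas phase that comes to 21.7 kcal/mol. The calculation then arrives at a barrier in electronic energy above the minimum at the reactant end of the path at M06-2X/6-311+G(d,p)//B3LYP-D3(BJ)/def2-SVP in the gas phase that comes to 22.5 kcal/mol. Two levels remain, with one functional on two basis sets. The first of them yields a barrier in electronic energy above the minimum at the reactant end of the path at ωB97X-D/def2-SVP//B3LYP-D3(BJ)/def2-SVP in the gas phase that comes to 25.2 kcal/mol. The second yields a barrier in electronic energy above the minimum at the reactant end of the path at ωB97X-D/def2-TZVP//B3LYP-D3(BJ)/def2-SVP in the gas phase that comes to 24.0 kcal/mol.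

How do the two minima stand to each other, `O=C1C=C(C(F)(F)F)[C@H]1c1ccco1` at one end of the path and `O=C=C/C(=C/c1ccco1)C(F)(F)F` at the other? The calculation returns a reaction energy in electronic energy between the minima at the two ends of the path at B3LYP-D3(BJ)/def2-SVP in the gas phase that comes to -7.4 kcal/mol. Beside it stands a reaction energy in electronic energy between the minima at the two ends of the path at B3LYP/def2-SVP//B3LYP-D3(BJ)/def2-SVP in the gas phase that comes to -7.2 kcal/mol. In the same order of levels comes a reaction energy in electronic energy between the minima at the two ends of the path at PBE0-D3(BJ)/def2-SVP//B3LYP-D3(BJ)/def2-SVP in the gas phase that comes to -2.7 kcal/mol. Then comes a reaction energy in electronic energy between the minima at the two ends of the path at M06-2X/6-311+G(d,p)//B3LYP-D3(BJ)/def2-SVP in the gas phase that comes to -5.3 kcal/mol. The remaining pair of levels gives a reaction energy in electronic energy between the minima at the two ends of the path at ωB97X-D/def2-SVP//B3LYP-D3(BJ)/def2-SVP in the gas phase that comes to -0.7 kcal/mol and a reaction energy in electronic energy between the minima at the two ends of the path at ωB97X-D/def2-TZVP//B3LYP-D3(BJ)/def2-SVP in the gas phase that comes to -2.2 kcal/mol.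

How far does each barrier lie from the one at the level of the geometries? The dispersion term comes up for the first comparison. At B3LYP-D3(BJ)/def2-SVP, in electronic energy, the D3(BJ) dispersion term moves the barrier, counted from the minimum at the reactant end of the path, by 0.4 kcal/mol, which counts as about the same. The remaining levels stand in the order used above. Here, going from B3LYP-D3(BJ)/def2-SVP to PBE0-D3(BJ)/def2-SVP//B3LYP-D3(BJ)/def2-SVP, in electronic energy in the gas phase, raises the barrier, counted from the minimum at the reactant end of the path, by 2.8 kcal/mol. After that, going from B3LYP-D3(BJ)/def2-SVP to M06-2X/6-311+G(d,p)//B3LYP-D3(BJ)/def2-SVP, in electronic energy in the gas phase, raises the barrier, counted from the minimum at the reactant end of the path, by 3.6 kcal/mol. Then, going from B3LYP-D3(BJ)/def2-SVP to ωB97X-D/def2-SVP//B3LYP-D3(BJ)/def2-SVP, in electronic energy in the gas phase, raises the barrier, counted from the minimum at the reactant end of the path, by 6.3 kcal/mol. Finally, going from B3LYP-D3(BJ)/def2-SVP to ωB97X-D/def2-TZVP//B3LYP-D3(BJ)/def2-SVP, in electronic energy in the gas phase, raises the barrier, counted from the minimum at the reactant end of the path, by 5.1 kcal/mol.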